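`c1ccc([C:6]#[N+:5][S-:3])cc1.C[C:8]#[C:2]C(F)(F)F>>C[c:8]1[c:6](-c2ccccc2)[n:5][s:3][c:2]1C(F)(F)F`

`Fc1ccccc1[C:6]#[N+:5][S-:3].C[C:8]#[C:2]C(F)(F)F>>C[c:8]1[c:6](-c2ccccc2F)[n:5][s:3][c:2]1C(F)(F)F`

The pair shown is made of two reactions of a single class: from left to right as drawn, a 1,3-dipolar cycloaddition of a nitrile sulfide to an alkyne each time.

The single change between the two structures is one fluorine atom: the phenyl member has a phenyl group on C6, and the 2-fluorophenyl member has a 2-fluorophenyl group there, with fluorine on the ring carbon adjacent to the one bonded to C6. On the left-hand side of each reaction stand two molecules. One is the nitrile sulfide, an open chain of C6, N5 and S3 with a triple bond between C6 and N5, a formal positive charge on N5 and a formal negative charge on S3. The other is the alkyne, whose triple bond joins C8, which bears a methyl group, to C2, which bears a trifluoromethyl group. On the right-hand side stands one molecule, with a five-membered ring of C6, N5, S3, C2 and C8. In both members that ring has two bonds that the left-hand side lacks, C6-C8 and S3-C2. The two triple bonds are gone, with C6 and N5, and likewise C8 and C2, remaining neighbours in the ring; the formal charges are gone too. The changed group sits on C6 on both sides, an atom whose bonds change: on the left at the carbon end of the chain, on the right at the ring atom between N5 and C8. Its fluorine lies three bonds from C6.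

The four reaction energies are electronic energies, computed at B3LYP-D3(BJ)/def2-SVP; reactants and products keep their gas-phase structures, and the solvent model is applied to these in a single-point calculation; one definition serves both members: right-hand side less left-hand side, taken between the separate, relaxed molecules of the two sides; a difference of 1.0 kcal/mol or less is too close to call; above that, the lower reaction energy is the more negative or less positive one.

In the gas phase, -77.6 kcal/mol is computed as the reaction energy of the phenyl member, -78.9 kcal/mol as that of the 2-fluorophenyl member, so that the 2-fluorophenyl member lies 1.3 kcal/mol lower.

In a conductor-like polarizable continuum model of toluene the reaction energy of the phenyl member is -75.5 kcal/mol and that of the 2-fluorophenyl member -76.7 kcal/mol; the 2-fluorophenyl member's reaction energy is the lower of the two, by 1.2 kcal/mol.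

The 2-fluorophenyl member's reaction energy less the phenyl member's equals the energy of an exchange on paper, in which the 2-fluorophenyl member's reaction runs forwards and the phenyl member's backwards.

The step from the gas phase to the conductor-like model of toluene changes the reaction energy of the phenyl member by +2.1 kcal/mol and that of the 2-fluorophenyl member by +2.2 kcal/mol; with its sign, the difference is -1.3 kcal/mol before and -1.2 kcal/mol after the change, 0.1 kcal/mol apart.

For this class the count runs over 363 pairs, which draw on 281 reactions: this change of medium shifts a reaction energy by 1.8 kcal/mol and the difference within a pair by 0.2 kcal/mol, median sizes; in eight pairs out of ten the difference changes by at most 0.6 kcal/mol; a lower member can be named in the gas phase in 186 pairs: in the conductor-like model of toluene the same member is lower in 176, the other in none, and the call is too close in 10; this pair is part of that count.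

On a further pair from this class, carry the difference in the gas phase over unchanged; eight times out of ten the difference in the conductor-like model of toluene lies within 0.6 kcal/mol of that; the lower member stays the lower in 176 of 186 pairs that can be ranked; one reaction energy alone shifts by 1.8 kcal/mol in the median, at least double the 0.2 kcal/mol of a difference; the accuracy of the continuum model is not what these counts test.

Carried over unchanged, this pair's difference would be off by 0.1 kcal/mol, within the 0.6 kcal/mol allowed; and the 2-fluorophenyl member keeps the lower reaction energy from the gas phase to the conductor-like model of toluene.

How often such an estimate holds was counted on some computed cases of the class; for further cases it may hold less often.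

With the geometries unchanged, a better level, ωB97M-V/def2-TZVP, gives gas-phase reaction energies of -85.1 kcal/mol for the phenyl member and -86.9 kcal/mol for the 2-fluorophenyl member.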